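Two aromatic rings meet at a single bond in this molecule, a pyridine ring and a dichlorophenyl ring, and the pyridine ring also carries a piperidine ring, joined through its nitrogen, and a chlorophenyl group, with the ring nitrogen standing between these two. The structure is this: `[C:6](#N)[c:2]1[c:8]([cH:7]c(-c2ccc(Cl)cc2)nc1N1CCCCC1)-[c:10]1[cH:4]cc(c[c:5]1[Cl:9])Cl`. The moving part is the bond C8-C10, with the dichlorophenyl ring turning against the pyridine frame and its other substituents. The step is a turn around the bond that joins two aromatic rings, by way of the flat form. Start and end share one drawing, and every bond stays as it is. Behind both geometries and energies stands the neural network potential OrbMol v2. The drawing next directs attention to the atoms flanking the axis. Of the four atoms beside the axis, C7 bears a hydrogen, C2 bears a cyano group, C4 bears a hydrogen and C5 bears a chlorine. Going through the plane brings C2 past C4 and C7 past C5.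

The drawing leaves several questions open. How far does the twist travel, and does the saddle point lie truly in the plane? Which contacts tighten at the crossing, and how much do the axis bond and the angle beside it give way? What does the passage cost in energy, and do the two ends lie level?

The twist of one ring against the other moves from about 60° through 4° at the saddle point to about 70°. At the transition state the torsion angle C2-C8-C10-C5 comes to 175°. At the saddle point, where C2 meets C4, C6···H4 is down to 2.05 Å. At the transition state, where C7 meets C5, H7···Cl9 is down to 2.22 Å. The axis bond and the angle beside it complete the geometric account. C8-C10 moves from 1.49 Å at the start to 1.51 Å in the transition structure and to 1.49 Å at the end. At the start the angle C7-C8-C10 is 120°, at the saddle point 121°, at the end 120°. These shapes and the energies below all come from one source. The potential approximates ωB97M-V with def2-TZVPD. The energies follow in turn. The zero is the starting minimum, with gas-phase electronic energy, where nothing else is named. The passage carries a barrier of 14.0 kcal/mol in electronic energy and a free energy barrier of 15.0 kcal/mol at 298 K (low modes treated after Grimme). The path began from one initial conformer. The end minus the start comes to 0.3 kcal/mol in electronic energy, and the two count as level. In free energy at 298 K the end lies at 0.0 kcal/mol against the start. The walk ends here with its bounds stated. Only this passage was computed, not the one that brings C2 past C5.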